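In the reactant `O=C1C[C@@H:4]2[NH:8][C@:9]12[CH3:5]` a three-membered ring made of N8, C4 and C9 shares the bond C9-C4 with a four-membered ring that holds a carbonyl group. C9 is a carbon without hydrogen: it carries the methyl carbon C5, the nitrogen N8, the carbon C4 and the carbonyl carbon. C4 bears one hydrogen and is joined to the ring methylene group, which separates it from the carbonyl carbon. N8 bears one hydrogen. In the product `O=C1C[CH-:4][NH2+:8][C:9]1=[CH2:5]` a five-membered ring remains, N8 carries two hydrogens and a formal positive charge, C4 carries a formal negative charge, and C5 is a methylene end outside the ring. Reading one structure against the other, C9-C4 breaks, C5-H5 breaks, N8-H5 forms, and C5-C9 rises to a double bond.

From the structures alone, the forecaster reasoned that a carbanion at C4 without a neighbouring carbonyl group would be a costly destination. It reasoned that cleaving a methyl carbon-hydrogen bond would add to that cost, so the barrier was expected to be very high. The forecaster judged C9-C4 to be the weakest link of the molecule. The forecaster argued that H5 could leave C5 only once C9 had taken on cationic character, so the ring bond should open ahead of the hydrogen shift. The forecaster pictured a path in two stages over a single transition state, ring opening and then the transfer of H5 to N8. Since the product was expected to lie high in energy and H5 would have to travel some distance, the transition state should resemble the product.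

Two conventions are needed to follow the path. For the energies, barriers are counted from the minimum at the reactant end of the path; unless something else is named they are given in electronic energy, in the gas phase, at B3LYP-D3(BJ)/def2-SVP. For the bonds, by bond order is meant the Wiberg bond order in the IAO basis, by charge the IAO charge.

Where does the top of the path lie, and where does H5 stand between C5 and N8 there? In the calculation, 74% into the stretch of the path in which the bonds change, the electronic energy at B3LYP-D3(BJ)/def2-SVP in the gas phase stands at 82.2 kcal/mol above the minimum at the reactant end of the path; N8-H5 is 1.31 Å long (bond order 0.45), C9-C4 is 2.07 Å long (0.35), C5-H5 is 1.54 Å long (0.34). The climb to this point is a barrier of 82.2 kcal/mol in electronic energy above the minimum at the reactant end of the path at B3LYP-D3(BJ)/def2-SVP in the gas phase. A single-point energy on the same geometries yields a barrier of 90.6 kcal/mol in electronic energy above the minimum at the reactant end of the path at ωB97M-V/def2-TZVP//B3LYP-D3(BJ)/def2-SVP in the gas phase. On the height of the barrier, the blind forecast of 62.0 kcal/mol for the barrier in electronic energy above the minimum at the reactant end of the path at B3LYP-D3(BJ)/def2-SVP in the gas phase lies 20.2 kcal/mol under the calculated value. The blind forecast that the transition state would be late holds: judged by how far the bond changes have come, the transition state is late.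

The next question is how the two bonds to H5 relate to one another. The computed bond orders show that along the path C5-H5 and N8-H5 change together. Turning to the ring bond and the new bond to nitrogen: the blind forecast that C9-C4 would change before N8-H5 along the path has the numbers leaning for it: the bond orders at the transition state put C9-C4 ahead, though the lead is not large enough on every measure for a firm call. As to the shape of the path, the forecast that the path would run in two stages does not hold: the path runs in one stage.

What remains to look at is the product end, where the former H5 sits on N8 and the distance between C9 and C4 can be read once again: 99% into the stretch of the path in which the bonds change, the electronic energy at B3LYP-D3(BJ)/def2-SVP in the gas phase stands at 56.8 kcal/mol above the minimum at the reactant end of the path; N8-H5 is 1.03 Å long (bond order 0.86), C9-C4 is 2.15 Å long (0.18), C5-H5 is 2.22 Å long (0.01).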